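A forecaster was shown the reaction `c1ccc(cc1)CSc1n[c:4](nc2nc[nH]c21)[O-:7].C[CH2:1][Br:8]>>c1cccc(c1)CSc1n[c:4]([O:7][CH2:1]C)nc2nc[nH]c12.[Br-:8]`, the bonds that change and what was asked, and it saw no number of the calculation. In kind, the step is a displacement of halide from an alkyl halide by an aryloxide. In the substrate, O7 bears the formal negative charge and is bonded to C4, a ring carbon between two ring nitrogens. That six-membered ring is fused to an imidazole ring and also bears a benzyl thioether group. In the bromoethane, C1 is the methylene carbon and bears Br8. O7-C1 forms and C1-Br8 breaks, which gives an ethyl ether and bromide.

The forecaster reasoned that the charge on O7 was shared with the flanking nitrogens and spread over the fused rings. It reasoned that this made O7 a soft, weak nucleophile. It thought the thioether and the imidazole ring would stabilize the anion further. The forecaster argued that the step would be close to thermoneutral. The methyl group on C1 should raise the barrier slightly over that of a methyl halide. The forecaster argued that little entropy would be lost at the transition state, and that the free energy barrier would sit close to the electronic one. A weak nucleophile and a small driving force should give a transition state between central and slightly late. The forecaster expected C1-Br8 to be stretched beyond its normal length. It expected O7-C1 to be engaged at a distance well beyond a finished ether bond.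

Both geometries and energies were taken from OrbMol v2, a neural network potential. From here on, barriers count from the two partners' complex, as gas-phase free energy (low modes treated after Grimme, at 298 K and 1 atm), save where noted. The calculation arrives at a barrier that comes to 15.6 kcal/mol; the blind guess of 18.0 kcal/mol for the barrier came out 2.4 kcal/mol too high. The path started from one starting conformer.

For the bonds, charges and Wiberg bond orders come from GFN2-xTB. The saddle point carries a bond order of 0.29 for O7-C1 in the transition state, a bond order of 0.55 for C1-Br8 and a bond order of 1.42 for O7-C4. The orders of the forming and breaking bonds put the transition state earlier than the forecaster's guess of central to slightly late. Between the two partners, the substrate has given up charge at the saddle point, and the bromoethane has taken up charge at the saddle point.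

For the bond to bromine, the optimised structures have a C1-Br8 length of 1.98 Å at the start of the path and C1-Br8 measuring 2.44 Å at the saddle. The guess of 2.42 Å for C1-Br8 proved 0.02 Å too short. For the new bond to oxygen, they have O7-C1 measuring 1.45 Å at the path's end and O7-C1 measuring 2.07 Å in the transition state. The guess of 2.00 Å for O7-C1 proved 0.07 Å too short. The potential was fitted to ωB97M-V/def2-TZVPD.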